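`FC(F)(F)[C:4]1=[CH:9][C@@H:8](C2CC2)[O:7]1>>FC(F)(F)[C:4](/[CH:9]=[CH:8]/C1CC1)=[O:7]`

`CC(C)O[C@H:8]1[CH:9]=[C:4](C(F)(F)F)[O:7]1>>CC(C)O/[CH:8]=[CH:9]/[C:4](C(F)(F)F)=[O:7]`

Read from left to right, both reactions drawn here are of one class: each is a four-electron ring opening of a 2H-oxete.

The two reactants differ at one position: C8 carries a cyclopropyl group in the cyclopropyl member, bonded through a ring carbon, and an isopropoxy group in the isopropoxy member, bonded through its oxygen. Everything else in the two molecules is the same. Each reactant is a four-membered ring of one oxygen and three carbon atoms. Around the ring run O7, C4, C9 and C8, with a double bond drawn between C4 and C9 and a single bond closing the ring from C8 to O7. C4 bears a trifluoromethyl group, C9 a hydrogen, and C8 a hydrogen as well as the varied group. In both reactions O7-C8 breaks, and no bond forms between atoms that were unbonded. In the same step O7-C4 rises to a double bond, C9-C8 rises to a double bond, and C4-C9 drops to a single bond. The varied group sits directly on a reacting atom, at one end of the breaking bond. Each product is an open-chain trifluoromethyl ketone: O7 is the carbonyl oxygen on C4, and the varied group stands on C8, trans to C4 across the C9-C8 double bond.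

The energies in both media rest on the geometries optimised in the gas phase; a gap is called only where it is larger than 1.0 kcal/mol; every barrier below is an electronic energy at B3LYP-D3(BJ)/def2-SVP; a barrier means, for both members, the height above the reactant at its lowest located minimum. The cyclopropyl member's barrier stands at 17.5 kcal/mol and the isopropoxy member's at 6.9 kcal/mol in the gas phase, a gap of 10.6 kcal/mol with the isopropoxy member as the lower. The barriers in a conductor-like polarizable continuum model of toluene are 16.0 kcal/mol for the cyclopropyl member and 5.6 kcal/mol for the isopropoxy member; the gap is 10.4 kcal/mol, and the lower barrier is the isopropoxy member's. With the change of medium the cyclopropyl member's barrier moves by -1.5 kcal/mol and the isopropoxy member's by -1.3 kcal/mol; the gap between the two, counted as the isopropoxy member's barrier less the cyclopropyl member's, changes from -10.6 kcal/mol to -10.4 kcal/mol, by 0.2 kcal/mol. Taking the counted pairs of the class together, 368 pairs of 264 reactions, the median size of a barrier's move is 1.0 kcal/mol, that of a gap's move 0.2 kcal/mol; 0.5 kcal/mol or less holds for eight of ten gaps; of the 296 pairs whose gap is called in the gas phase, the order is kept in the conductor-like model of toluene by 289, turned round by none and too close to call for 7; the count holds this pair too. For a further pair of this class, carry the gap over from the gas phase to the conductor-like model of toluene unchanged and allow 0.5 kcal/mol, which covers eight cases of ten; the barriers themselves move at least twice as far: 1.0 kcal/mol in the median against 0.2 kcal/mol; how true the continuum model is lies outside these numbers. Worked on this pair: a move of 0.2 kcal/mol, within the 0.5 kcal/mol that eight of ten keep; the order of the two holds, with the isopropoxy member the lower in the gas phase as in the conductor-like model of toluene.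

How often such an estimate holds was counted on some computed cases of the class; for further cases it may hold less often.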